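`O=[C:9]=[CH:2]F.C1CC([CH:3]=[O:4])C1>>O=[C:9]1[C@H:2](F)[C@@H:3](C2CCC2)[O:4]1`

`O=[C:9]=[CH:2]Br.C1CC([CH:3]=[O:4])C1>>O=[C:9]1[C@@H:2](Br)[C@H:3](C2CCC2)[O:4]1`

Each of the two reactions drawn here, read from left to right, is a [2+2] cycloaddition of a ketene with a carbonyl compound to a beta-lactone.

The single change between the two structures is the halogen on C2: fluorine in the fluoro member, bromine in the bromo member. In each member one partner is a halogen-substituted ketene, in which C2 carries one hydrogen and the halogen and is double-bonded to C9, and C9 is double-bonded in turn to a terminal oxygen atom. The other partner, common to both members, is cyclobutanecarbaldehyde: its carbonyl carbon C3 carries one hydrogen and a cyclobutyl group, and its carbonyl oxygen is O4. Two bonds form in each reaction, C2-C3 and C9-O4. No bond breaks outright: C2-C9 drops to a single bond, and C3-O4 drops to a single bond. The halogen stands directly on a reacting atom: C2 is one end of the new C2-C3 bond. Each product is a beta-lactone with a four-membered ring of three carbons and one oxygen. Around that ring run C9, C2, C3 and O4; C9 keeps its terminal oxygen as the lactone carbonyl, C2 bears the halogen and one hydrogen, and C3 bears the cyclobutyl group and one hydrogen. Each product is drawn as a single stereoisomer, with C2 and C3 as stereocentres.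

Either member's barrier starts from the separated molecules; gaps of 1.0 kcal/mol or less are left uncalled; every barrier below is an electronic energy in the gas phase; each structure is the one optimised at B3LYP-D3(BJ)/def2-SVP, whatever the level of its energy. For the fluoro member the barrier at B3LYP-D3(BJ)/def2-SVP is 6.4 kcal/mol, for the bromo member it is 12.5 kcal/mol; the fluoro member's is the lower by 6.1 kcal/mol. The fluoro member comes to a barrier of 8.4 kcal/mol at B3LYP-D3(BJ)/def2-TZVP, the bromo member to one of 14.9 kcal/mol; the gap is 6.5 kcal/mol, and the lower barrier is the fluoro member's. Set against B3LYP-D3(BJ)/def2-SVP, B3LYP-D3(BJ)/def2-TZVP moves the fluoro member's barrier by +2.0 kcal/mol and the bromo member's by +2.4 kcal/mol; the gap between the two, counted as the bromo member's barrier less the fluoro member's, changes from +6.1 kcal/mol to +6.5 kcal/mol, by 0.4 kcal/mol. Taking the counted pairs of the class together, 461 pairs of 357 reactions, the same change of level moves a barrier by 2.8 kcal/mol in the median and a pair's gap by 0.4 kcal/mol, sizes without sign; eight of ten gaps move by 0.8 kcal/mol or less; among the 338 pairs with a called gap at B3LYP-D3(BJ)/def2-SVP the order is the same at B3LYP-D3(BJ)/def2-TZVP for 323, the other way round for none and too close to call for 15; this pair is one of those counted. If a further pair of this class is in question, carry the gap over from B3LYP-D3(BJ)/def2-SVP to B3LYP-D3(BJ)/def2-TZVP unchanged and allow 0.8 kcal/mol, which covers eight cases of ten; a single barrier is another matter: its median move, 2.8 kcal/mol, is at least twice the gap's, 0.4 kcal/mol; these numbers leave aside how near either level comes to the truth. This pair's own move of the gap, 0.4 kcal/mol, lies within the 0.8 kcal/mol that covers eight cases of ten; the order of the two holds, with the fluoro member the lower at B3LYP-D3(BJ)/def2-SVP as at B3LYP-D3(BJ)/def2-TZVP.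

How often such an estimate holds was counted on some computed cases of the class; for further cases it may hold less often.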